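The 4-fluorophenyl member: `Fc1ccc([CH2:1]/[CH:3]=[CH:7]\[CH:5]=[CH:6]/[CH:2]=[CH2:4])cc1>>Fc1ccc(/[CH:1]=[CH:3]/[CH:7]=[CH:5]\[CH:6]=[CH:2]/[CH3:4])cc1`

The benzyl member: `c1ccc(C[CH2:1]/[CH:3]=[CH:7]\[CH:5]=[CH:6]/[CH:2]=[CH2:4])cc1>>c1ccc(C/[CH:1]=[CH:3]/[CH:7]=[CH:5]\[CH:6]=[CH:2]/[CH3:4])cc1`

Each of the two reactions drawn here, read from left to right, is a [1,7]-sigmatropic hydrogen shift.

Both members share one open chain of seven carbons, running C1, C3, C7, C5, C6, C2, C4, with double bonds at C3-C7, C5-C6 and C2-C4 and a terminal methylene at C4. C1 is a saturated carbon that bears H1, a second hydrogen and one substituent. In both reactions the H1-C1 bond breaks and the H1-C4 bond forms, which places H1 at the opposite end of the chain. C1-C3, C7-C5 and C6-C2 each rise to a double bond. C3-C7, C5-C6 and C2-C4 each drop to a single bond. The one group that differs stands on C1, an atom that loses its bond to H1. In the 4-fluorophenyl member, C1 is attached directly to a benzene ring with fluorine at the ring position opposite C1. In the benzyl member, C1 bears a methylene group joined to an unsubstituted phenyl ring, and that one carbon separates the ring from C1. Each product is an open-chain triene with a methyl end at C4 and a double bond between C1 and C3.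

Electronic energy and the gas phase hold for every barrier here; both levels are asked on one set of geometries, optimised at B3LYP-D3(BJ)/def2-SVP; the two barriers have one kind of zero: the reactant at its lowest located minimum; two barriers that lie 1.0 kcal/mol or less apart count as too close to call. The 4-fluorophenyl member comes to a barrier of 23.6 kcal/mol at M06-2X/def2-TZVP, the benzyl member to one of 27.2 kcal/mol, a gap of 3.6 kcal/mol with the 4-fluorophenyl member as the lower. The 4-fluorophenyl member's barrier stands at 25.2 kcal/mol and the benzyl member's at 28.4 kcal/mol at ωB97M-V/def2-TZVP, a gap of 3.2 kcal/mol with the 4-fluorophenyl member as the lower. Going from M06-2X/def2-TZVP to ωB97M-V/def2-TZVP, the barrier of the 4-fluorophenyl member moves by +1.6 kcal/mol, that of the benzyl member by +1.2 kcal/mol: the gap (the benzyl member's barrier less the 4-fluorophenyl member's) goes from +3.6 kcal/mol to +3.2 kcal/mol and so moves by 0.4 kcal/mol. For the 164 pairs counted in this class, which 66 reactions make up, the sizes of the moves have these medians: 1.4 kcal/mol for a barrier, 0.2 kcal/mol for a gap; for eight of ten gaps the move is 0.4 kcal/mol or less; among the 97 pairs with a called gap at M06-2X/def2-TZVP the order is the same at ωB97M-V/def2-TZVP for 87, the other way round for none and too close to call for 10; the count holds this pair too. If a further pair of this class is in question, the gap at M06-2X/def2-TZVP stands for the gap at ωB97M-V/def2-TZVP, give or take 0.4 kcal/mol in eight cases of ten; against a gap's 0.2 kcal/mol, a barrier's own median move is 1.4 kcal/mol: twice as much or more; what is counted is how the change of level carries through a pair, not the error of either level. This pair's own move of the gap, 0.4 kcal/mol, lies within the 0.4 kcal/mol of eight in ten; and the order stands: the lower barrier is the 4-fluorophenyl member's at M06-2X/def2-TZVP and at ωB97M-V/def2-TZVP.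

How often such an estimate holds was counted on some computed cases of the class; for further cases it may hold less often.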